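`CC(=O)[N:8]=[S@:5](c1ccccc1)[CH2:1][C:3](C#N)=[CH2:2]`

C2-N8 has to be made and C1-S5 has to be broken in `CC(=O)[N:8]=[S@:5](c1ccccc1)[CH2:1][C:3](C#N)=[CH2:2]>>CC(=O)[N:8]([CH2:2][C:3](C#N)=[CH2:1])[S:5]c1ccccc1`. The step drawn here, read from left to right, is a [2,3] rearrangement of an allyl sulfilimine to an N-allyl sulfenamide.

On the left stands a single neutral molecule built around sulfur. S5 has three partners: a phenyl ring, the methylene carbon C1, and N8 through a double bond. The drawing also gives S5 a defined configuration. N8 carries an acetyl group through the carbonyl carbon and has no hydrogen. C1 joins S5 to C3, and C3 bears a cyano group and a double bond to C2, a methylene end with two hydrogens and no bond to any heteroatom.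

On the right stands an isomer of that molecule. N8 has three partners here, each through a single bond: the acetyl carbonyl carbon, S5 and C2. S5 has two partners, N8 and the phenyl ring, and the drawing gives it no configuration. The link between sulfur and nitrogen, drawn double on the left, is drawn single on the right. C2 is now a methylene carbon lying between N8 and C3, and C1 is now the methylene end, with two hydrogens and no bond to sulfur. C3-C1 rises to a double bond, and C2-C3 drops to a single bond. The three-carbon unit is attached to its heteroatom through the opposite end on each side.

The two levels differ in how the energy is computed, not in the structures: the geometries are those of B3LYP-D3(BJ)/def2-SVP; the comparison is of electronic energies in the gas phase; a reaction energy is the difference between the reactant and the product, each at its lowest located minimum. From M06-2X/def2-TZVP to ωB97M-V/def2-TZVP this step's reaction energy goes from -24.1 kcal/mol to -22.8 kcal/mol: the reaction energy shifts by +1.3 kcal/mol. Over 70 counted steps of this class, the median shift is +1.2 kcal/mol and eight of ten fall between +0.4 kcal/mol and +1.8 kcal/mol; this step is among those counted and lies inside that span. On a further step of the class, the estimate of the reaction energy at ωB97M-V/def2-TZVP is the value at M06-2X/def2-TZVP plus 1.2 kcal/mol, allowing 0.8 kcal/mol (how far that span reaches from its median); the margin is on the shift between the two levels alone, not on how accurate either level is; the margin, 0.8 kcal/mol, is more than half of the median's 1.2 kcal/mol: the rule tells which way the reaction energy shifts rather than by how much. For this step the rule yields -24.1 kcal/mol plus 1.2 kcal/mol, that is -22.9 kcal/mol; the value computed at ωB97M-V/def2-TZVP is -22.8 kcal/mol, 0.1 kcal/mol away, inside the margin; if the 1.2 kcal/mol is left out, the gap comes to 1.3 kcal/mol.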